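Begin with me at the reactant end of the path, where you have two partners on the board: `FC(F)(F)[C:5](C(F)(F)F)=[O+:1][O-:3]` and `C[OH:6]`. The step you are going to follow is drawn as `FC(F)(F)[C:5](C(F)(F)F)=[O+:1][O-:3].C[OH:6]>>C[O:6][C:5](C(F)(F)F)(C(F)(F)F)[O:1][OH:3]`. The step drawn here, read from left to right, is an addition of the O-H bond of a single water or alcohol molecule across a carbonyl oxide, computed in the gas phase.

Read the left side atom by atom. C5 carries two trifluoromethyl groups and is doubly bonded to O1. O1 has a formal positive charge and is joined to O3, which has a formal negative charge. In the alcohol, O6 carries a methyl group and H6.

Now read the right side. C5 has four single bonds: to O6, to O1 and to the two trifluoromethyl groups. O1 is still joined to O3, and the former H6 now stands on O3. O6 keeps its methyl group and has C5 as its other neighbour.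

Compare the two sides and you can list the changes yourself. Two bonds form, C5-O6 and O3-H6. One bond breaks, O6-H6. And C5-O1 drops to a single bond. So H6 moves from O6 to O3, and O6 takes up a place on C5. Those are the atoms to keep in view.

Some housekeeping for you: the level here is B3LYP-D3(BJ)/def2-SVP in the gas phase and the kind of energy electronic energy, save where another is named; a barrier is measured from the complex of the two partners. Likewise, bond orders are Wiberg bond orders in the IAO basis and charges are IAO charges.

Now walk along the path with your eye on O6, H6 and O3. In the calculation, the point at 25% of the stretch of the path in which the bonds change has an electronic energy at B3LYP-D3(BJ)/def2-SVP in the gas phase of 1.3 kcal/mol above the complex of the two partners, with 2.09 Å for C5-O6 (bond order 0.26), 1.75 Å for O3-H6 (0.14), 1.01 Å for O6-H6 (0.73).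

Where does the transition state lie? The transition state comes at 30% of the stretch of the path in which the bonds change.

How high is that transition state? The climb to it comes out as a barrier of 1.4 kcal/mol in electronic energy above the complex of the two partners at B3LYP-D3(BJ)/def2-SVP in the gas phase. Right beside it stands a barrier of 1.0 kcal/mol in electronic energy above the complex of the two partners at ωB97M-V/def2-TZVP//B3LYP-D3(BJ)/def2-SVP in the gas phase.

How far have the bonds come by then? The three forming and breaking bonds have made 19% of their change in bond order at the transition state, on average: by that measure (under 40% early, over 60% late) it is early; where it lies on the way, in per cent of the stretch, is another measure.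

And the two bonds to H6 at that transition state? At the transition state, O3-H6 and O6-H6 are about equally far along.

Along the path, do O3-H6 and O6-H6 change together or one after the other? Along the path O3-H6 and O6-H6 change together. As for the whole path, the path runs in one stage.

Next, the atoms to watch are H6 and C5. Then, in the calculation, the point at 73% of the stretch of the path in which the bonds change has an electronic energy at B3LYP-D3(BJ)/def2-SVP in the gas phase of 25.6 kcal/mol below the complex of the two partners, with 1.65 Å for C5-O6 (bond order 0.81), 0.99 Å for O3-H6 (0.73), 1.62 Å for O6-H6 (0.13).

The path goes on beyond the point at 73% of that stretch: the energy there is still 21.6 kcal/mol above the minimum at the product end of the path. The calculation gives a -47.2 kcal/mol reaction energy in electronic energy between the minima at the two ends of the path at B3LYP-D3(BJ)/def2-SVP in the gas phase.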